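Bonds to make and unmake in `CC(=O)[C:8](C)=[N+:4]=[N-:3].CN(C)C(=O)[C:6]#[N:2]>>CC(=O)[C@:8]1(C)[N:4]=[N:3][N:2]=[C:6]1C(=O)N(C)C`: C8-C6 and N3-N2 form, C8-N4 drops to a single bond, and C6-N2 goes from a triple bond to a double bond. The step drawn here, read from left to right, is a 1,3-dipolar cycloaddition of a diazo compound to a nitrile.

Note to self, the diazo side: `CC(=O)[C:8](C)=[N+:4]=[N-:3]` brings three atoms in a row, C8, N4 and N3. C8 is the diazo carbon and carries a methyl group and an acetyl group, with no hydrogen on it. N4 is the central nitrogen, drawn with the positive formal charge. N3 is the terminal nitrogen, drawn with the negative one. N4-N3 is drawn double on both sides of the arrow, so the drawing alone shows nothing happening to that bond.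

The nitrile side: `CN(C)C(=O)[C:6]#[N:2]` brings two atoms, C6 and N2, joined by the triple bond. N2 is a terminal nitrogen with nothing else on it. C6 carries the carbonyl carbon of a dimethylamide group. No bond of either carbonyl group changes in this step.

The pairing is end to end: C8 joins C6, and N3 joins N2. At the saddle point the reacting atoms form a ring of five atoms: C8, N4, N3, N2 and C6.

What is new in the product, `CC(=O)[C@:8]1(C)[N:4]=[N:3][N:2]=[C:6]1C(=O)N(C)C`, is a neutral five-membered ring with three nitrogens in a row. C8 now bears four single bonds, to N4, C6, the methyl group and the acetyl group, and it is drawn as a stereocentre. C6 bears the dimethylamide group and is double-bonded to N2.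

Gas phase, electronic energies, barriers from the separated molecules; the geometries come from B3LYP-D3(BJ)/def2-SVP. This step's barrier is 20.7 kcal/mol at M06-2X/def2-TZVP and 17.7 kcal/mol at ωB97M-V/def2-TZVP: it moves by -3.0 kcal/mol. For that change the class's median is -1.7 kcal/mol over 44 steps computed alike; eight of ten lie between -2.8 kcal/mol and -1.0 kcal/mol; this step lies under the lower end of that span. For a next step of this class computed alike: add the class's median to the barrier at M06-2X/def2-TZVP and allow for 1.1 kcal/mol: in eight of ten or more of these steps the sum lay that near the barrier at ωB97M-V/def2-TZVP. This step's own sum, 19.0 kcal/mol, misses its barrier at ωB97M-V/def2-TZVP by 1.3 kcal/mol: more than the allowance; without the median added the miss is 3.0 kcal/mol; this step is itself among the 44 steps counted.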